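`N#CC/[CH:4]=[CH:2]/[O:6][CH2:9][C:5]#[CH:3]`

Which groups sit at the reacting atoms? C4 carries a cyanomethyl group and shares a carbon-carbon double bond with C2. C2 carries the ether oxygen O6. On its other side O6 holds the methylene carbon C9, which is joined to C5, the inner carbon of a terminal triple bond whose outer carbon is C3. The reaction as drawn is `N#CC/[CH:4]=[CH:2]/[O:6][CH2:9][C:5]#[CH:3]>>N#CC[C@@H:4]([CH:3]=[C:5]=[CH2:9])[CH:2]=[O:6]`. As drawn, from left to right, this step is a propargyl Claisen-type [3,3]-sigmatropic rearrangement to an allene.

Which bonds change? The new bond C4-C3 forms and O6-C9 breaks. C2-O6 rises to a double bond and C4-C2 drops to a single bond. C3, C5 and C9 end up as the allene, and C2 with O6 as a carbonyl group.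

What should the path look like? From the structures one would expect the atoms C4, C2, O6, C9, C5 and C3 to turn over in one cyclic motion, with no intermediate along the way and a single stage. The forecaster reasoned that the new carbonyl bond and the allene would pull the transition state toward the reactant side, and that the cyclic array would keep it central. The forecaster thought that the linear carbon C3 would make the forming bond less comfortable and would raise the barrier. The forecaster expected the polar bond O6-C9 to loosen ahead of the closing of C4-C3, since the oxygen could carry partial charge and the bond to C3 would still be long at the saddle point.

How many stages does the path have? The blind forecast that the path would run in one stage holds: the path has a single stage.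

From here on, the level is B3LYP-D3(BJ)/def2-SVP in the gas phase and the energies are given in electronic energy, unless something else is named; a barrier is counted from the minimum at the reactant end of the path. By bond order is meant the Wiberg bond order in the IAO basis, by charge the IAO charge.

The atoms to watch are C3, C4, O6 and C9. 4% into the stretch of the path in which the bonds change, the electronic energy at B3LYP-D3(BJ)/def2-SVP in the gas phase stands at 13.5 kcal/mol above the minimum at the reactant end of the path; C4-C3 is 2.64 Å long (bond order 0.04), O6-C9 is 1.47 Å long (0.87).

Where does the transition state lie? The transition state comes at 41% of the stretch of the path in which the bonds change. The blind forecast that the transition state would be central holds: the two forming and breaking bonds have made 41% of their change in bond order at the transition state, on average: by that measure (under 40% early, over 60% late) it is central; where it lies on the way, in per cent of the stretch, is another measure.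

How high is the barrier? The calculation gives a 30.7 kcal/mol barrier in electronic energy above the minimum at the reactant end of the path at ωB97M-V/def2-TZVP//B3LYP-D3(BJ)/def2-SVP in the gas phase. Beside it stands a 25.6 kcal/mol barrier in electronic energy above the minimum at the reactant end of the path at B3LYP-D3(BJ)/def2-SVP in the gas phase. The blind forecast of 30.0 kcal/mol for the barrier in electronic energy above the minimum at the reactant end of the path at B3LYP-D3(BJ)/def2-SVP in the gas phase lies 4.4 kcal/mol over the calculated value.

Do C4-C3 and O6-C9 change together or one after the other? The blind forecast that O6-C9 would change before C4-C3 along the path stays open: the calculation does not settle it.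

Now C4-C3 and O6-C9 once again. 73% into the stretch of the path in which the bonds change, the electronic energy at B3LYP-D3(BJ)/def2-SVP in the gas phase stands at 11.0 kcal/mol above the minimum at the reactant end of the path; C4-C3 is 1.86 Å long (bond order 0.75), O6-C9 is 2.17 Å long (0.13).

At 73% of that stretch the path is not yet at its end: the energy there lies 34.0 kcal/mol above the minimum at the product end of the path. In the calculation the step has a reaction energy in electronic energy between the minima at the two ends of the path at B3LYP-D3(BJ)/def2-SVP in the gas phase that comes to -23.0 kcal/mol.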